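Two bonds concern us at the board in `CCOC(=O)/[CH:6]=[CH:3]/[CH2:5][N:1]=[N+:8]=[N-:9]>>CCOC(=O)[C@H:6]([CH:3]=[CH2:5])[N:9]=[N+:8]=[N-:1]`: N9-C6 has to form and N1-C5 has to break.

The step drawn here, read from left to right, is a [3,3]-sigmatropic shift of an allylic azide (Winstein rearrangement).

Let us read the left side slowly, `CCOC(=O)/[CH:6]=[CH:3]/[CH2:5][N:1]=[N+:8]=[N-:9]`, starting from the ester group. The ester group stands on C6, C6 is joined by a double bond to C3, C3 carries the methylene carbon C5, and C5 holds the azide through N1. The azide is a chain of three nitrogens, N1, N8 and N9, with N9 at its free end. If we walk along the atoms N9, N8, N1, C5, C3 and C6, we pass six atoms, and N1-C5 is the middle link of that chain. The new bond N9-C6 joins the two ends of the chain.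

Now the right side, `CCOC(=O)[C@H:6]([CH:3]=[CH2:5])[N:9]=[N+:8]=[N-:1]`. Here C6 carries the ester group, N9 and C3, and the drawing marks it as a stereocentre. C5-C3 rises to a double bond, and C3-C6 drops to a single bond. The three nitrogens are the same chain turned round, with N8 still in the middle and N1 now at the free end. As drawn, N8 bears the positive formal charge on both sides, while the negative formal charge stands on N9 on the left and on N1 on the right. No bond of the ester group changes in the drawing.

That is what the structures give us, and we turn to the calculation. For the energies, what follows is electronic energy at B3LYP-D3(BJ)/def2-SVP in the gas phase wherever nothing else is named, with each barrier counted from the minimum at the reactant end of the path. For the bonds, the bond orders are of Wiberg's kind, in the IAO basis and the charges are IAO charges. The path has a single stage.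

We take N9-C6 and N1-C5 as the two bonds to read along it: 24% into the stretch of the path in which the bonds change, the electronic energy at B3LYP-D3(BJ)/def2-SVP in the gas phase stands at 18.6 kcal/mol above the minimum at the reactant end of the path; N9-C6 is 2.38 Å long (bond order 0.12), N1-C5 is 1.75 Å long (0.71).

Where does the transition state lie? The transition state comes at 54% of the stretch of the path in which the bonds change.

How far have the two bonds changed there? The two forming and breaking bonds have made 54% of their change in bond order at the transition state, on average: by that measure (under 40% early, over 60% late) it is central; where it lies on the way, in per cent of the stretch, is another measure.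

We read N9-C6 and N1-C5 again at that place: 54% into the stretch of the path in which the bonds change, the electronic energy at B3LYP-D3(BJ)/def2-SVP in the gas phase stands at 26.8 kcal/mol above the minimum at the reactant end of the path; N9-C6 is 2.08 Å long (bond order 0.38), N1-C5 is 2.17 Å long (0.32).

In the calculation, the point at 54% of that stretch is not the path's end: its energy stands 20.3 kcal/mol above the minimum at the product end of the path. The calculation assigns the step a reaction energy in electronic energy between the minima at the two ends of the path at B3LYP-D3(BJ)/def2-SVP in the gas phase that comes to 6.5 kcal/mol.

How high is the barrier of this step? Our computed path has a barrier of 26.8 kcal/mol in electronic energy above the minimum at the reactant end of the path at B3LYP-D3(BJ)/def2-SVP in the gas phase. Beside it stands a barrier of 29.4 kcal/mol in electronic energy above the minimum at the reactant end of the path at ωB97M-V/def2-TZVP//B3LYP-D3(BJ)/def2-SVP in the gas phase.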